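The bonds to be made and broken are read off `[H]/[N:4]=[C:3](/O)C[N:9](C)[CH:8]=C>>C=[CH:8][NH:4][C:3]1(O)C[N:9]1C`: N9-C3 and C8-N4 form, N9-C8 breaks, and C3-N4 drops to a single bond. The steps of its class are taken from two public data sets and computed anew: those in which the same pattern of bonds between the same elements forms, breaks and changes in order.

What is the starting molecule? It is an open chain with no ring and no formal charge. C3 bears a hydroxyl group, holds a double bond to N4, and is joined through a methylene carbon to N9. N4 carries one hydrogen beside its bond to C3. N9 is an amine nitrogen with three carbon neighbours: that methylene carbon, a methyl group and C8. C8 is the inner carbon of a vinyl group; it bears one hydrogen and a double bond to the terminal methylene carbon.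

Which atoms carry the changes? There are four: C3, N4, C8 and N9. The hydroxyl group on C3, the methyl group on N9, the methylene carbon between C3 and N9 and the double bond of the vinyl group stand the same on both sides of the arrow. At the saddle point the four reacting atoms form a ring of four atoms.

What changes place? The vinyl group does: its C8 is bonded to N9 on the left of the arrow and to N4 on the right.

What is new in the product? A three-membered ring of C3, N9 and the methylene carbon appears, and it carries no formal charge. C3 now bears four single bonds, to the hydroxyl oxygen, N4, N9 and the methylene carbon. N4 now bears the vinyl group, C3 and one hydrogen.

The geometries come from B3LYP-D3(BJ)/def2-SVP; the barriers, electronic energies in the gas phase, count from the minimum at the reactant end of the path.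

This step's barrier is 87.6 kcal/mol at M06-2X/def2-TZVP and 87.5 kcal/mol at ωB97M-V/def2-TZVP: it moves by -0.1 kcal/mol. Of its class 101 steps are computed alike: for them that move has a median of -0.8 kcal/mol, and eight of ten lie between -1.9 kcal/mol and +0.4 kcal/mol: this step lies inside that span. What to allow for on a next step of this class computed alike: 1.2 kcal/mol around the barrier at M06-2X/def2-TZVP with the class's median added, as in eight of ten or more of these steps. For this step too the sum came within the allowance: 86.8 kcal/mol, 0.7 kcal/mol from its barrier at ωB97M-V/def2-TZVP; without the median added the miss is 0.1 kcal/mol; this step is one of the 101 steps counted.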